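A: Here is the molecule we are looking at. `O(c1ccc(cc1)-c1ccc(cc1)S(=O)(N[C@H:8]([C@H:2]1[CH2:5][CH2:7][C@@H:6]([CH2:4][CH2:3]1)[OH:1])C(=O)O)=O)C`

B: I start at the methoxy group and walk along its benzene ring into the second benzene ring, bonded at the opposite corner. That ring carries the sulfonyl group, and the sulfonyl sulfur is bonded to a nitrogen bearing a hydrogen. The nitrogen is bonded to C8, which holds the carboxylic acid.

A: Then C8-C2 leads into the carbon ring C2-C5-C7-C6-C4-C3. The hydroxyl oxygen O1 sits on C6, straight across the ring from C2, and C3, C4, C5 and C7 carry only hydrogens.

B: Where do the numbers come from?

A: The energies and coordinates were taken from OrbMol v2, a neural network potential.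

B: And what moves in that ring?

A: The motion is a cyclohexane ring moving out of its chair.

B: Which chair does it leave?

A: The chair is the one in which C8 on C2 is equatorial and O1 on C6 is equatorial.

B: Then give me the forecast first, made from the drawing and the motion alone.

A: The forecaster read both groups as sitting at ease on the starting chair, with almost no strain from either. The barrier, the forecaster reasoned, had to come mostly from the ring itself, as several ring torsions were forced towards eclipsing on the way through a half-chair-like top. The hydroxyl on C6 was judged to add almost nothing, while the branched group at C2 was expected to add a little, as its gauche contacts with C3 and C5 tightened. The twist-boat was placed well above the chair for its leftover eclipsing, with only a small penalty beyond the bare ring, as both groups could take roughly pseudo-equatorial sites and avoid a flagpole contact. O1 pointed away from the acid and the sulfonamide, so no new internal hydrogen bond was thought able to rescue the twist-boat. The distant biaryl sulfonyl part was cast as a spectator, with side-chain rotation easing any small contacts near C8.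

B: What did the calculation find?

A: The zero is the starting minimum, in gas-phase electronic energy. The ring makes a climb of 11.6 kcal/mol to the saddle point. The path started from one initial conformer.

B: How did the forecast do on that climb?

A: The guess for the barrier, 11.0 kcal/mol, proved 0.6 kcal/mol too low.

B: Where does the path arrive?

A: From the chair the ring goes over to a twist-boat. The end lies 5.9 kcal/mol above the start.

B: And the forecast for that end?

A: The guess for end minus start, 6.3 kcal/mol, proved 0.4 kcal/mol too high.

B: How does the ring pucker along the way?

A: The total pucker of the ring is 0.57 Å in the chair, 0.59 Å at the top and 0.79 Å in the twist-boat. The path also holds a return barrier of 5.7 kcal/mol.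

B: What stands behind those energies?

A: The potential stands in for ωB97M-V in def2-TZVPD.

B: What does this path cover?

A: This is the first leg of a ring inversion; the way on to the other chair was not computed.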